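`CO[c:5]1o[cH:7][cH:3][cH:6]1.C/[CH:4]=[CH:8]\C#N`

I start with the ring in which the bonds change. At the saddle point the reacting atoms C5, C6, C3, C7, C4 and C8 close a ring of six atoms, and the shape is exo. I read the partners off the drawings. One is `CO[c:5]1o[cH:7][cH:3][cH:6]1`, a five-membered ring with one oxygen in it and a methoxy group on C5. The other is `C/[CH:4]=[CH:8]\C#N`, an alkene with a methyl group on C4 and a cyano group on C8.

Now the bonds. C5-C8 forms. C7-C4 forms. That makes two new bonds. C6-C3 rises to a double bond. C5-C6 drops to a single bond. C3-C7 drops to a single bond. C8-C4 drops to a single bond. The product is `CO[C@:5]12O[C@H:7]([CH:3]=[CH:6]1)[C@@H:4](C)[C@H:8]2C#N`, with the ring oxygen now bridging C5 and C7. I am content with the bookkeeping and move on.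

The saddle point and the minima on both sides were optimised at B3LYP-D3(BJ)/def2-SVP. The other levels are single points on those geometries. For what comes next I fix the convention: energies are given in electronic energy at B3LYP-D3(BJ)/def2-SVP in the gas phase, unless something else is named, and a barrier is counted from the separated molecules.

What is open? How high is the barrier at the level of the geometries? What does each of the other levels do to that number, and by how much? I take the shifts one at a time, in the order of the names.

I keep the same functional name and go to the other basis set: set against B3LYP-D3(BJ)/def2-SVP, B3LYP-D3(BJ)/def2-TZVP//B3LYP-D3(BJ)/def2-SVP raises the barrier, counted from the separated molecules, by 3.8 kcal/mol, both in electronic energy in the gas phase. Next name on my list: set against B3LYP-D3(BJ)/def2-SVP, M06-2X/6-31G(d)//B3LYP-D3(BJ)/def2-SVP raises the barrier, counted from the separated molecules, by 1.5 kcal/mol, both in electronic energy in the gas phase. Same name, other basis set: set against B3LYP-D3(BJ)/def2-SVP, M06-2X/def2-TZVP//B3LYP-D3(BJ)/def2-SVP raises the barrier, counted from the separated molecules, by 5.3 kcal/mol, both in electronic energy in the gas phase. Then the fourth: set against B3LYP-D3(BJ)/def2-SVP, PBE0-D3(BJ)/def2-TZVP//B3LYP-D3(BJ)/def2-SVP moves the barrier, counted from the separated molecules, by 0.0 kcal/mol, which counts as about the same, both in electronic energy in the gas phase. And the fifth: set against B3LYP-D3(BJ)/def2-SVP, ωB97X-D/def2-SVP//B3LYP-D3(BJ)/def2-SVP raises the barrier, counted from the separated molecules, by 2.8 kcal/mol, both in electronic energy in the gas phase.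

That is every shift. Now I want the barriers themselves, in the same order of levels. Written out side by side, on the geometries optimised at B3LYP-D3(BJ)/def2-SVP, the saddle point's and those of the minima on both sides, the barrier in electronic energy above the separated molecules in the gas phase comes to 13.4 kcal/mol at B3LYP-D3(BJ)/def2-SVP, 17.2 kcal/mol at B3LYP-D3(BJ)/def2-TZVP, 14.9 kcal/mol at M06-2X/6-31G(d), 18.7 kcal/mol at M06-2X/def2-TZVP, 13.4 kcal/mol at PBE0-D3(BJ)/def2-TZVP and 16.2 kcal/mol at ωB97X-D/def2-SVP.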